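`CO[C:4](=O)[C@:2]1(C)[CH:6]=[CH:7][C:5](C(C)=O)=[CH:9]1`

Which ring neighbour of C2 in `CO[C:4](=O)[C@:2]1(C)[CH:6]=[CH:7][C:5](C(C)=O)=[CH:9]1` takes up the ester carbon C4, C9 or C6, and how high is the barrier on the way to each?

The answer starts from the drawn ring. It is a five-membered carbon ring in which C2 carries the methyl group and the ester group, whose carbon is C4. C2 is bonded to C6 and to C9 and takes part in neither ring double bond. The two ring double bonds are C6-C7 and C5-C9, and C5 carries the acetyl group.

Two paths leave this structure, and in each the ester group moves one atom along the ring. The shift towards the group is drawn as `CO[C:4](=O)[C@:2]1(C)[CH:6]=[CH:7][C:5](C(C)=O)=[CH:9]1>>CO[C:4](=O)[C@@H:9]1[C:2](C)=[CH:6][CH:7]=[C:5]1C(C)=O`. C4-C9 forms and C4-C2 breaks. C9 is the ring atom bonded to C5, the atom with the acetyl group. In the same step C2-C6 rises to a double bond, C5-C7 rises to a double bond, C9-C5 drops to a single bond and C7-C6 drops to a single bond. The product, `CO[C:4](=O)[C@@H:9]1[C:2](C)=[CH:6][CH:7]=[C:5]1C(C)=O`, has the ester group on C9 and the acetyl group on the neighbouring atom C5.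

The shift to the remote carbon is drawn as `CO[C:4](=O)[C@:2]1(C)[CH:6]=[CH:7][C:5](C(C)=O)=[CH:9]1>>CO[C:4](=O)[C@H:6]1[C:2](C)=[CH:9][C:5](C(C)=O)=[CH:7]1`. C4-C6 forms and C4-C2 breaks. C6 is bonded to C7, and C7 stands between C6 and C5. In the same step C2-C9 rises to a double bond, C7-C5 rises to a double bond, C6-C7 drops to a single bond and C5-C9 drops to a single bond. The product, `CO[C:4](=O)[C@@H:6]1[CH:7]=[C:5](C(C)=O)[CH:9]=[C:2]1C`, has the ester group on C6 and the acetyl group on C5, with C7 between them.

The ring stays five-membered in both products, and the methyl group stays on C2. Both paths break the same bond, C4-C2, and they differ in the atom that receives C4. Three questions are open. Where does each transition state stand on its path? How high is each barrier? In what do the two transition states differ?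

The charges are IAO charges and the bond orders are of Wiberg's kind, in the IAO basis, at B3LYP-D3(BJ)/def2-SVP. Following each path to its saddle point, the transition state is central in both paths.

Both paths start from the same reactant. The level is ωB97M-V/def2-TZVP//B3LYP-D3(BJ)/def2-SVP in the gas phase and the energies are given in electronic energy, unless something else is named; a barrier is counted from the reactant at its lowest located minimum. In the calculation, going from the shift towards the group path to the shift to the remote carbon path raises the barrier in electronic energy above the reactant at its lowest located minimum at ωB97M-V/def2-TZVP//B3LYP-D3(BJ)/def2-SVP in the gas phase by 3.3 kcal/mol, from 28.4 kcal/mol to 31.7 kcal/mol. The shift towards the group path is favoured over the shift to the remote carbon path, of the paths computed. On the product side, the reaction energy in electronic energy between the reactant and the product, each at its lowest located minimum at ωB97M-V/def2-TZVP//B3LYP-D3(BJ)/def2-SVP in the gas phase on the shift to the remote carbon path, -2.8 kcal/mol, is higher than that on the shift towards the group path, -5.7 kcal/mol.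

Now to the two transition states themselves. The two paths are about the same in the mean share of their change in bond order that the two forming and breaking bonds have made, the charge on C4, the charge on C2 and the synchronicity, all at the transition state. The atom that receives C4 is the place where the two paths part. The calculation places -0.12 e on C9 at the transition state of the shift towards the group path, and the rival path has -0.15 e on C6 at the transition state of the shift to the remote carbon path.

One comparison of the barriers remains: the barrier in electronic energy above the reactant at its lowest located minimum at B3LYP-D3(BJ)/def2-SVP in the gas phase on the shift to the remote carbon path, 28.9 kcal/mol, is higher than that on the shift towards the group path, 25.6 kcal/mol.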